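`N#C[C:8]1(C#N)[CH2:2][N:7]1c1c(F)c(F)c(F)c(F)c1F>>N#C[C-:8](C#N)[N+:7](c1c(F)c(F)c(F)c(F)c1F)=[CH2:2]`

`N#C[C:8]1(C#N)[CH2:2][N:7]1c1ccc(F)cc1>>N#C[C-:8](C#N)[N+:7](c1ccc(F)cc1)=[CH2:2]`

The two reactions drawn here belong to one class: read from left to right, each is a ring opening of an aziridine to an azomethine ylide.

The single change between the two structures is the aryl group on N7: the pentafluorophenyl member has a benzene ring with fluorine on all five free positions, and the 4-fluorophenyl member has a benzene ring with one fluorine, opposite the carbon attached to N7, and hydrogen on the remaining four positions. Everything else in the drawings is common to both members. Each reactant is an aziridine, a three-membered ring of one nitrogen and two carbons. Within that ring, N7 is bonded to C2, a methylene carbon, and to C8, which carries two cyano groups. In both members C8-C2, the ring bond between the two carbons, breaks, and no bond forms. As drawn, N7-C2 rises to a double bond. The changed group sits directly on N7, the nitrogen end of that double bond, and N7 is next to both ends of the broken bond. The fluorine atoms stand on the aryl ring, further off from the reacting atoms. Each product is an open-chain azomethine ylide: N7 bears a formal positive charge and is double-bonded to the methylene carbon C2, while C8 bears a formal negative charge and keeps its two cyano groups and its single bond to N7. The aryl group stays on N7.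

Electronic energy and the level B3LYP-D3(BJ)/def2-SVP apply to every barrier here; each structure is the one optimised in the gas phase, with the solvent model added by a single-point calculation; the two barriers have the same kind of zero: the reactant at its lowest located minimum; a gap is called only where it is larger than 1.0 kcal/mol. For the pentafluorophenyl member the barrier in the gas phase is 29.2 kcal/mol, for the 4-fluorophenyl member it is 24.4 kcal/mol, a gap of 4.8 kcal/mol with the 4-fluorophenyl member as the lower. The pentafluorophenyl member's barrier stands at 27.7 kcal/mol and the 4-fluorophenyl member's at 23.5 kcal/mol in a conductor-like polarizable continuum model of toluene, a gap of 4.2 kcal/mol with the 4-fluorophenyl member as the lower. Set against the gas phase, the conductor-like model of toluene moves the pentafluorophenyl member's barrier by -1.5 kcal/mol and the 4-fluorophenyl member's by -0.9 kcal/mol; taken as the 4-fluorophenyl member's barrier less the pentafluorophenyl member's, the gap is -4.8 kcal/mol in the gas phase and -4.2 kcal/mol in the conductor-like model of toluene, a move of 0.6 kcal/mol. For the 90 pairs counted in this class, which 50 reactions make up, the same change of medium moves a barrier by 0.9 kcal/mol in the median and a pair's gap by 0.1 kcal/mol, sizes without sign; eight of ten gaps move by 0.1 kcal/mol or less; of the 16 pairs whose gap is called in the gas phase, the order in the conductor-like model of toluene is the same in 15, the reverse in none and too close to call in 1; the count takes in this pair too. Turning to a further pair of the class, what the gap is in the gas phase serves as the estimate in the conductor-like model of toluene, and eight of ten stay within 0.1 kcal/mol of that; the barriers themselves move at least twice as far: 0.9 kcal/mol in the median against 0.1 kcal/mol; these numbers leave aside how near the continuum model comes to the truth. Worked on this pair: a move of 0.6 kcal/mol, beyond the allowance of 0.1 kcal/mol; and the order stands: the lower barrier is the 4-fluorophenyl member's in the gas phase and in the conductor-like model of toluene.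

How often such an estimate holds was counted on some computed cases of the class; for further cases it may hold less often.

The gas-phase barriers are better taken from ωB97M-V/def2-TZVP, which on the same geometries gives 38.5 kcal/mol for the pentafluorophenyl member and 32.5 kcal/mol for the 4-fluorophenyl member.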